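`c12[C@@H]([C:4](=[C:2](C)Nc1n(C)c(=O)n(c2=O)C)[C:7](=[O:3])[NH:5][c:1]1sccn1)c1cc(Br)ccc1`

A: The part that moves is the bond C7-N5, the link between carbonyl carbon C7 and amide nitrogen N5 in `c12[C@@H]([C:4](=[C:2](C)Nc1n(C)c(=O)n(c2=O)C)[C:7](=[O:3])[NH:5][c:1]1sccn1)c1cc(Br)ccc1`.

B: N5 carries H5 and the thiazole ring through C1, while C7 carries O3 and sits on ring carbon C4.

A: What happens here is a rotation about the bond from carbon to nitrogen in an N-aryl amide.

B: Beside C7, ring carbon C4 is double-bonded to C2, which bears a methyl group, and its other neighbour bears the bromophenyl ring. That ring system also holds a fused pyrimidine dione with methyl groups on both nitrogens.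

A: Both geometries and energies were produced by OrbMol v2, which is a neural network potential.

B: The drawing leaves the shape open. Which group faces O3 at each end of the motion?

A: The side of O3 is held by C1 in the first minimum and by H5 in the second minimum.

B: And how do H5 and C1 pass through the top?

A: The torsion O3-C7-N5-H5 moves from about 175° through 71° in the transition structure to about 10°. The dihedral angle O3-C7-N5-C1 is about 0° in the first minimum, -64° at the transition state and about -160° in the second minimum. At the saddle point both groups on N5 lean toward O3, one on each face of the carbonyl plane.

B: Does N5 stay in the plane of its neighbours, and does the bond stretch on the way?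

A: The sum of the three bond angles at N5 goes from 360° in the first minimum to about 345° at the saddle and to 359° in the second minimum. C7-N5 goes from 1.37 Å through 1.45 Å at the transition state to 1.38 Å.

B: Does the ring on the far side of C7 sit still meanwhile?

A: The group joined through C4-C7 turns as well. The tilt about C4-C7, counted from flat, moves from about 20° through about 5° at the saddle to about 55°. C7-C4 passes from 1.48 Å through 1.46 Å at the transition state to 1.49 Å.

B: What does the crossing cost, and where does it end?

A: Gas-phase electronic energy is meant, counted from the starting form, unless noted. The crossing takes a 17.0 kcal/mol barrier in electronic energy. One initial conformer underlies the barrier. Counted from the start, the final form is 6.3 kcal/mol higher in electronic energy. That leaves 10.7 kcal/mol in electronic energy for the reverse step.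

B: And with heat and motion counted in?

A: The thermal sum gives a free energy barrier of 16.4 kcal/mol at 298 K (low modes treated after Grimme). In free energy at 298 K, the end minus the start is 5.7 kcal/mol.

B: What stands behind these energies?

A: The potential imitates ωB97M-V with def2-TZVPD.

B: And the other way over the top?

A: Just one of the two ways over the top was computed.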